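`C[N+:5](=[CH2:2])[N-:3]C(=O)C(F)(F)F.Fc1ccc([C:6]#[CH:7])cc1>>C[N:5]1[CH2:2][CH:7]=[C:6](c2ccc(F)cc2)[N:3]1C(=O)C(F)(F)F`

`C[N+:5](=[CH2:2])[N-:3]C(=O)C(F)(F)F.c1ccc([C:6]#[CH:7])nc1>>C[N:5]1[CH2:2][CH:7]=[C:6](c2ccccn2)[N:3]1C(=O)C(F)(F)F`

Each of the two reactions drawn here, read from left to right, is a 1,3-dipolar cycloaddition of an azomethine imine to an alkyne.

The 4-fluorophenyl member and the 2-pyridyl member share one azomethine imine, `C[N+:5](=[CH2:2])[N-:3]C(=O)C(F)(F)F`. Its three-atom unit runs from the methylene carbon C2 through N5, which bears a methyl group and the formal positive charge, to N3, which bears the formal negative charge and a trifluoroacetyl group. C2 and N5 are joined by a double bond as drawn. The partner in each member is a terminal alkyne: C7 holds the hydrogen, and C6 holds an aromatic ring. C2-C7 and N3-C6 form in both members. In the same step, C2-N5 drops to a single bond and C6-C7 drops from a triple to a double bond. No bond is drawn as breaking. The one group that differs stands on C6, an atom that gains a bond. In the 4-fluorophenyl member it is a benzene ring with fluorine on the carbon opposite the one attached to C6; in the 2-pyridyl member it is a pyridine ring whose nitrogen lies next to the carbon attached to C6. Each product holds a five-membered ring of two adjacent nitrogens and three carbons. Its atoms in sequence are N5, C2, C7, C6 and N3, with the ring's one double bond between C6 and C7. Neither nitrogen in the products bears a formal charge.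

The barriers are given in electronic energy, in the gas phase; the two barriers have the same kind of zero: the separated molecules; a gap is called only where it is larger than 1.0 kcal/mol; the energies at both levels rest on the geometries optimised at B3LYP-D3(BJ)/def2-SVP.

At B3LYP/def2-SVP, the 4-fluorophenyl member has a barrier of 13.6 kcal/mol and the 2-pyridyl member one of 12.7 kcal/mol; the gap, 0.9 kcal/mol, is too close to call.

The 4-fluorophenyl member comes to a barrier of 4.5 kcal/mol at B3LYP-D3(BJ)/def2-SVP, the 2-pyridyl member to one of 3.0 kcal/mol; the gap is 1.5 kcal/mol, and the lower barrier is the 2-pyridyl member's.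

From B3LYP/def2-SVP to B3LYP-D3(BJ)/def2-SVP the 4-fluorophenyl member's barrier moves by -9.1 kcal/mol and the 2-pyridyl member's by -9.7 kcal/mol; with its sign, as the 2-pyridyl member's barrier less the 4-fluorophenyl member's, the gap reads -0.9 kcal/mol and then -1.5 kcal/mol: a move of 0.6 kcal/mol.

With 99 pairs of 121 reactions of this class counted, a gap moves by 0.5 kcal/mol in the median where a barrier moves by 8.1 kcal/mol (sizes alone), and by 0.9 kcal/mol or less in eight pairs of ten; the order that is called at B3LYP/def2-SVP, in 69 pairs, stands at B3LYP-D3(BJ)/def2-SVP in 63, is turned round in none and is too close to call in 6; this pair is among those counted.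

For a further pair of this class, what the gap is at B3LYP/def2-SVP serves as the estimate at B3LYP-D3(BJ)/def2-SVP, and eight of ten stay within 0.9 kcal/mol of that; against a gap's 0.5 kcal/mol, a barrier's own median move is 8.1 kcal/mol: twice as much or more; none of these numbers says how accurate either level is.

The gap of this pair moves by 0.6 kcal/mol, which lies within the 0.9 kcal/mol that covers eight cases of ten; too close to call at B3LYP/def2-SVP, the pair's order is called at B3LYP-D3(BJ)/def2-SVP: the 2-pyridyl member has the lower barrier.

How often such an estimate holds was counted on some computed cases of the class; for further cases it may hold less often.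

B3LYP-D3(BJ)/def2-SVP puts the barriers too low: on the same geometries ωB97M-V/def2-TZVP gives 12.1 kcal/mol for the 4-fluorophenyl member and 11.0 kcal/mol for the 2-pyridyl member.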